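`CCC[C:8](=O)[O:7]/[CH:4]=[CH:3]\[CH:1]=[N:6]\C`

Bonds N6-C8 and O7-C8 are the pair to make and break in `CCC[C:8](=O)[O:7]/[CH:4]=[CH:3]\[CH:1]=[N:6]\C>>CCC[C:8](=O)[N:6](C)/[CH:1]=[CH:3]\[CH:4]=[O:7]`. The step drawn here, read from left to right, is a 1,5-shift of an acyl group from oxygen to nitrogen.

What is the molecule on the left? It is an open chain with an ester at one end and an imine at the other. The ester oxygen O7 links the carbonyl carbon C8, which bears a propyl chain, to the alkene carbon C4. C4 is double-bonded to C3, C3 is joined by a single bond to C1, and C1 is double-bonded to N6. The imine nitrogen N6 bears a methyl group. C1, C3 and C4 each carry one hydrogen.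

Which bonds are new on the right, and which are gone? N6-C8 is the new bond, and O7-C8 is gone. Along the chain, C1-C3 rises to a double bond and C3-C4 drops to a single bond. N6-C1 drops to a single bond, and C4-O7 rises to a double bond.

What is the molecule on the right? It is an open chain with an amide at one end and an aldehyde at the other. N6 is the amide nitrogen, with three carbon neighbours: C8, C1 and its methyl carbon. C4 is the aldehyde carbon.

A reaction energy is the difference between the reactant and the product, each at its lowest located minimum; the geometries come from B3LYP-D3(BJ)/def2-SVP and stay the same at both levels; the energies are electronic, in the gas phase. This step's reaction energy reads -7.7 kcal/mol at B3LYP-D3(BJ)/def2-SVP and -4.2 kcal/mol at ωB97M-V/def2-TZVP; the shift is +3.5 kcal/mol. For this class (156 counted steps), the shift has a median of +2.6 kcal/mol, eight of ten from +0.7 kcal/mol to +3.4 kcal/mol; among those counted, this step lies over that span. For a further step in this class, the class's rule gives that step's reaction energy at ωB97M-V/def2-TZVP as the one at B3LYP-D3(BJ)/def2-SVP plus 2.6 kcal/mol, allowing 1.9 kcal/mol, as far as that span reaches from the median; the margin is on the shift between the two levels alone, not on how accurate either level is. This step by the rule: -7.7 kcal/mol plus 2.6 kcal/mol comes to -5.1 kcal/mol, against -4.2 kcal/mol at ωB97M-V/def2-TZVP, a gap of 0.9 kcal/mol, inside the margin; since the margin is the span's longer side, a step beyond the end nearer the median can still lie inside it.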